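`C[N+:4](=[CH2:10])[C-:6](c1ccncc1)[CH:5]=[C:1](C)[CH3:2]`

Where between reactant and product does the saddle point lie when H2 passes from C2 to C10?

The step is drawn as `C[N+:4](=[CH2:10])[C-:6](c1ccncc1)[CH:5]=[C:1](C)[CH3:2]>>C[N:4]([CH3:10])/[C:6](c1ccncc1)=[CH:5]\[C:1](C)=[CH2:2]`.

The step drawn here, read from left to right, is a [1,6] shift of hydrogen from a methyl group, cis to the dipole on the far carbon of the vinyl group, to the methylene end of a vinyl azomethine ylide, giving an N-methyl-1-aminodiene.

On the left, N4 bears the formal positive charge, a methyl group and a double bond to C10. Its other neighbour, C6, bears the formal negative charge and a pyridine ring, and is joined to C5. C5 is double-bonded to C1, which carries two methyl groups; one of these is C2, the carbon that holds H2. One bond forms, H2-C10, and one breaks, H2-C2. The drawing also demands a new arrangement of the skeleton: N4-C10 drops to a single bond, C5-C6 rises to a double bond, C1-C5 drops to a single bond, and C2-C1 rises to a double bond. Both formal charges are gone on the right.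

How long are the two bonds to H2 at the saddle point, and has one of them come further than the other? The calculation finds H2-C10 at 1.49 Å and H2-C2 at 1.29 Å at the transition state, with a single imaginary frequency of 1038i cm-1. The two ends of the path supply the reference points, an H2-C2 distance of 1.11 Å at the reactant end of the path and an H2-C10 distance of 1.11 Å at the product end of the path.

Charges are IAO charges and bond orders are Wiberg bond orders in the IAO basis, at B3LYP-D3(BJ)/def2-SVP. The saddle point carries an H2-C10 bond order of 0.37 at the transition state and an H2-C2 bond order of 0.56. H2-C10 stands at 37% of its change in bond order, and H2-C2 stands at 39% of its change in bond order. H2-C2 and H2-C10 are about equally far along at the transition state. The two forming and breaking bonds have made 38% of their change in bond order on average at the transition state. This is an early transition state, and the path runs in one stage.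

What has the skeleton done by this point? Inside the chain, the structure has a C5-C6 bond order of 1.35 at the transition state and a C1-C5 bond order of 1.46. The bonds next to the moving hydrogen show a C2-C1 bond order of 1.27 and an N4-C10 bond order of 1.24.

Does the charge on H2 differ between the start and the saddle point? The calculation has 0.13 e on H2 at the reactant end of the path and 0.13 e on H2 at the transition state.

How high is the climb, and where does the step end? Here the level is B3LYP-D3(BJ)/def2-TZVP//B3LYP-D3(BJ)/def2-SVP in the gas phase, energies are told in electronic energy and a barrier is measured from the reactant at its lowest located minimum, save where something else is named. The calculation gives a barrier that comes to 10.0 kcal/mol above the reactant at its lowest located minimum, in electronic energy at B3LYP-D3(BJ)/def2-TZVP//B3LYP-D3(BJ)/def2-SVP in the gas phase. The step closes with a -16.7 kcal/mol reaction energy between the reactant and the product, each at its lowest located minimum, in electronic energy at B3LYP-D3(BJ)/def2-TZVP//B3LYP-D3(BJ)/def2-SVP in the gas phase.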